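`C(=O)([O:3][C@H:8]1[CH2:2][C@@H:1]([C@@H:5]([C:4](N2CCC(CC2)c2ccccc2)=O)[CH2:6][CH2:7]1)[C:9](=O)NO)N1CCCC1`

The part that moves is the ring C1-C2-C8-C7-C6-C5 in this molecule: `C(=O)([O:3][C@H:8]1[CH2:2][C@@H:1]([C@@H:5]([C:4](N2CCC(CC2)c2ccccc2)=O)[CH2:6][CH2:7]1)[C:9](=O)NO)N1CCCC1`

No bond forms or breaks: this is a cyclohexane ring moving out of its chair. Around the ring, C1 carries a hydroxamic acid through C9, C5 carries a phenylpiperidine amide through C4, and C8 carries a pyrrolidine carbamate through O3. C9 on C1 is equatorial, O3 on C8 is axial and C4 on C5 is equatorial in the starting chair. Both geometries and energies were computed with a neural network potential named OrbMol v2.

The forecaster started from the bare cyclohexane ring, took its barrier to a half-chair-like top and the gap up to its twist-boat as the baseline, and then set out to adjust both figures for the substituents. It reasoned that the trans carbonyl groups C9 on C1 and C4 on C5, sitting gauche to each other, would swing apart as the ring flattened around C1-C5 if it twisted in the right sense, which would ease some strain, although both planar groups would have to rotate to dodge new contacts. The axial oxygen O3 on C8 struck the forecaster as only mildly crowded by axial hydrogens, the carbamate being attached through a small atom, so leaving the chair was judged to help the end point a little and the barrier still less. The forecaster also supposed that, in the gas phase, the hydroxamic acid held an internal hydrogen bond to the amide carbonyl at C4, a contact likely to survive in a twist-boat, where the groups on C1 and C5 stayed adjacent. That same contact was thought to suffer strain during the passage, when torsions around C1-C5 changed, and this was taken to hold the barrier near the parent value. The carbamate carbonyl, it added, might reach across the ring to the hydroxamic acid in the twist-boat and favour that form a little further. Weighing these together, the forecaster settled on a barrier near the parent value and a twist-boat lying a little under the parent gap.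

The calculation followed the ring from its starting minimum across one saddle point. From the chair the ring passes to a twist-boat. A chair with an axial group need not be the lower of the ring's two chairs. The ring's puckering amplitude goes from 0.56 Å in the chair to 0.58 Å at the top and to 0.80 Å in the twist-boat. The potential was trained to match ωB97M-V/def2-TZVPD. The energies of this path are as follows. Gas-phase electronic energy is meant, counted from the starting minimum. The ring faces a climb of 11.2 kcal/mol to the saddle point. The path started from a single initial conformer. For the barrier the forecast was 10.5 kcal/mol, 0.7 kcal/mol too low. The second minimum sits 5.7 kcal/mol above the first. The profile also holds 5.5 kcal/mol for the reverse step. The guess for the end minus the start, 4.5 kcal/mol, came out 1.2 kcal/mol too low. The step ends short of the inverted chair, which was left out.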